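The reaction as drawn is `OCC[C@@H:8]1[O:5][CH2:2]1>>OCC[CH2:8][O+:5]=[CH-:2]`, and its reactant `OCC[C@H:8]1[CH2:2][O:5]1` is a three-membered ring of C8, O5 and C2, with a two-carbon chain on C8 that ends in a hydroxyl group. The steps of one class all share one pattern of changing bonds between the same elements; in this step a carbon-hydrogen bond forms, a carbon-carbon bond breaks, a carbon-hydrogen bond breaks and a carbon-oxygen single bond becomes a double bond; the members are steps that start from one molecule, taken from two public data sets and computed anew. The class takes in which changing bonds share an atom and leaves out all else in a structure; in size the members go up to 10 non-hydrogen atoms.

What else sits on the ring atoms? C8 holds one hydrogen beside the chain and is a stereocentre as drawn. C2 holds two hydrogens, H2 among them. O5 carries nothing beyond its two ring bonds.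

Which bonds change, and between which atoms? The C2-H2 bond breaks and the C8-H2 bond forms in the same step, which places H2 on the neighbouring ring carbon. The C8-C2 bond breaks too, and this opens the ring. C2-O5 rises to a double bond.

What is new in the product? The product `[CH-:2]=[O+:5][CH2:8]CCO` is an open chain with two formal charges, a positive one on O5 and a negative one on C2. C2 now bears a single hydrogen, and C8 bears two, the former H2 and the one it held in the ring, as a methylene group between the chain and O5.

The two barriers told here count from the minimum at the reactant end of the path; in this class one molecule passes through the saddle point; all at B3LYP-D3(BJ)/def2-SVP in the gas phase, the geometries and harmonic frequencies too. Zero-point energy is what a molecule's vibrations keep at absolute zero; a barrier takes in its change from starting point to saddle point. -3.4 kcal/mol: that is the correction of this step, whose barrier is 80.6 kcal/mol in electronic energy and 77.2 kcal/mol with zero-point energy. Over 199 counted steps of the class: a median correction of -4.3 kcal/mol, -5.3 kcal/mol to -3.2 kcal/mol for four in five; this step's correction lies inside that range. With 4.3 kcal/mol taken off, the electronic barrier met the barrier with zero-point energy within 1.1 kcal/mol in at least four of five counted steps; the same serves for a further step of the class. What the median correction gives here, 76.3 kcal/mol, misses the computed 77.2 kcal/mol by 0.9 kcal/mol: inside the margin.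

How often such an estimate holds was counted on some computed cases of the class; for further cases it may hold less often.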